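Student: How high is the barrier when this ketene meets this alkyne, and how far does that number differ from one level of theory to another?

Tutor: Start with what the drawing shows: `O=[C:5]=[C:6](F)F.CC[C:2]#[C:8]C1CC1>>CC[C:2]1=[C:8](C2CC2)[C:5](=O)[C:6]1(F)F`. On the ketene, C5 carries the oxygen and C6 carries two fluorine atoms. On the alkyne, C2 carries an ethyl group and C8 carries a cyclopropyl group. In the product, C6-C2 is a new bond and C5-C8 is a new bond, so C6, C5, C8 and C2 close a ring of four atoms. C6-C5 drops to a single bond, and C8-C2, drawn triple on the left, is drawn double on the right. As drawn, from left to right, this step is a [2+2] cycloaddition of a ketene with an alkyne to a cyclobutenone.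

Two questions now stand open. How high is the saddle point above the complex of the two partners? And how far does the barrier differ from level to level? The saddle point and the minima on both sides were optimised at B3LYP-D3(BJ)/def2-SVP. That is the geometry's own level, and every other level here is a single point on those geometries. Unless something else is named, an energy here is an electronic energy at B3LYP-D3(BJ)/def2-SVP in the gas phase and a barrier is counted from the complex of the two partners.

On this footing the calculation finds a 5.7 kcal/mol barrier in electronic energy above the complex of the two partners at B3LYP-D3(BJ)/def2-SVP in the gas phase. For the step as a whole it has a reaction energy that comes to -69.2 kcal/mol in electronic energy between the minima at the two ends of the path at B3LYP-D3(BJ)/def2-SVP in the gas phase.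

Now keep the functional and take another basis set. These single points give a 4.4 kcal/mol barrier in electronic energy above the complex of the two partners at B3LYP-D3(BJ)/6-31G(d)//B3LYP-D3(BJ)/def2-SVP in the gas phase. The step as a whole comes out with a reaction energy that comes to -70.7 kcal/mol in electronic energy between the minima at the two ends of the path at B3LYP-D3(BJ)/6-31G(d)//B3LYP-D3(BJ)/def2-SVP in the gas phase. Set against B3LYP-D3(BJ)/def2-SVP, B3LYP-D3(BJ)/6-31G(d)//B3LYP-D3(BJ)/def2-SVP lowers the barrier, counted from the complex of the two partners, by 1.3 kcal/mol; both barriers are in electronic energy in the gas phase.

What does a second functional give? Three levels share it, and we can take them one basis set after another. The first of them yields a 7.2 kcal/mol barrier in electronic energy above the complex of the two partners at ωB97X-D/def2-SVP//B3LYP-D3(BJ)/def2-SVP in the gas phase, and the step has a reaction energy that comes to -76.7 kcal/mol in electronic energy between the minima at the two ends of the path at ωB97X-D/def2-SVP//B3LYP-D3(BJ)/def2-SVP in the gas phase. Set against B3LYP-D3(BJ)/def2-SVP, ωB97X-D/def2-SVP//B3LYP-D3(BJ)/def2-SVP raises the barrier, counted from the complex of the two partners, by 1.5 kcal/mol; both barriers are in electronic energy in the gas phase.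

The second of the three yields a 6.0 kcal/mol barrier in electronic energy above the complex of the two partners at ωB97X-D/6-311+G(d,p)//B3LYP-D3(BJ)/def2-SVP in the gas phase, and for the step there is a reaction energy that comes to -74.4 kcal/mol in electronic energy between the minima at the two ends of the path at ωB97X-D/6-311+G(d,p)//B3LYP-D3(BJ)/def2-SVP in the gas phase. Set against B3LYP-D3(BJ)/def2-SVP, ωB97X-D/6-311+G(d,p)//B3LYP-D3(BJ)/def2-SVP moves the barrier, counted from the complex of the two partners, by 0.3 kcal/mol: the two values count as about the same; both barriers are in electronic energy in the gas phase.

The third of the three yields a 6.8 kcal/mol barrier in electronic energy above the complex of the two partners at ωB97X-D/def2-TZVP//B3LYP-D3(BJ)/def2-SVP in the gas phase, and for the step there is a reaction energy that comes to -72.9 kcal/mol in electronic energy between the minima at the two ends of the path at ωB97X-D/def2-TZVP//B3LYP-D3(BJ)/def2-SVP in the gas phase. Set against B3LYP-D3(BJ)/def2-SVP, ωB97X-D/def2-TZVP//B3LYP-D3(BJ)/def2-SVP raises the barrier, counted from the complex of the two partners, by 1.1 kcal/mol; both barriers are in electronic energy in the gas phase.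

One level remains, with a third functional. What stands there for the same saddle point? The single points give a 6.9 kcal/mol barrier in electronic energy above the complex of the two partners at ωB97M-V/def2-TZVP//B3LYP-D3(BJ)/def2-SVP in the gas phase. The step as a whole comes out with a reaction energy that comes to -71.7 kcal/mol in electronic energy between the minima at the two ends of the path at ωB97M-V/def2-TZVP//B3LYP-D3(BJ)/def2-SVP in the gas phase. Set against B3LYP-D3(BJ)/def2-SVP, ωB97M-V/def2-TZVP//B3LYP-D3(BJ)/def2-SVP raises the barrier, counted from the complex of the two partners, by 1.2 kcal/mol; both barriers are in electronic energy in the gas phase.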